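The methylcarbamoyl member is `C=CC[N+:6](=[CH2:7])[O-:5].CNC(=O)[CH:3]=[CH2:1]>>C=CC[N:6]1[CH2:7][CH2:1][C@@H:3](C(=O)NC)[O:5]1`, and the cyclopropyl member is `C=CC[N+:6](=[CH2:7])[O-:5].C1CC1[CH:3]=[CH2:1]>>C=CC[N:6]1[CH2:7][CH2:1][C@H:3](C2CC2)[O:5]1`.

The two reactions shown share their class: either one, taken from left to right as drawn, is a 1,3-dipolar cycloaddition of a nitrone to an alkene.

One group on C3 separates the two: the methylcarbamoyl member carries a methylcarbamoyl group there, the cyclopropyl member a cyclopropyl group. The left-hand side of each reaction has two separate molecules. One is the nitrone, the same in both members: N6 has a positive formal charge, a double bond to the methylene carbon C7, and an allyl group, while O5 has a negative formal charge. The other is an alkene with a double bond between its end methylene carbon C1 and C3. The right-hand side of each reaction has one neutral molecule, built on a five-membered ring of N6, C7, C1, C3 and O5. It has two bonds that the left-hand side lacks: C7-C1 and O5-C3. C7-N6 drops to a single bond, and C1-C3 drops to a single bond. On the left-hand side, the changed group stands directly on C3, one of the atoms whose bonds change, and next to C1. On the right-hand side, it stands on that same atom, now a ring carbon joined to O5 and C1.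

What is compared throughout is the electronic reaction energy in the gas phase; a difference of 1.0 kcal/mol or less is too close to call; above that, the lower reaction energy is the more negative or less positive one; a reaction energy is, for both members, the difference between the separate, relaxed molecules of the two sides, left-hand side subtracted from right-hand side; reactants and products keep the structures optimised at B3LYP-D3(BJ)/def2-SVP, at whichever level their energy is computed.

Taken at B3LYP/def2-SVP, the reaction energy is -27.4 kcal/mol in the methylcarbamoyl member's case and -26.1 kcal/mol in the cyclopropyl member's; the difference comes to 1.3 kcal/mol, and the lower value belongs to the methylcarbamoyl member.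

The methylcarbamoyl member's reaction energy at B3LYP-D3(BJ)/def2-SVP amounts to -36.0 kcal/mol, the cyclopropyl member's to -32.2 kcal/mol; the difference comes to 3.8 kcal/mol, and the lower value belongs to the methylcarbamoyl member.

Subtracting the methylcarbamoyl member's reaction energy from the cyclopropyl member's gives the energy of a formal exchange: the cyclopropyl member's reaction forwards, the methylcarbamoyl member's backwards.

Putting B3LYP-D3(BJ)/def2-SVP in place of B3LYP/def2-SVP shifts the methylcarbamoyl member's reaction energy by -8.6 kcal/mol and the cyclopropyl member's by -6.1 kcal/mol: the difference goes from +1.3 kcal/mol to +3.8 kcal/mol, a change of 2.5 kcal/mol.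

For this class the count runs over 542 pairs, which draw on 654 reactions: by size, reaction energies shift by 7.2 kcal/mol in the median and differences change by 0.6 kcal/mol; eight in ten differences change by no more than 1.2 kcal/mol; of 382 pairs with a lower member at B3LYP/def2-SVP, that member is still the lower at B3LYP-D3(BJ)/def2-SVP in 344, the other one in 2, and the call is too close in 36; the pairs counted for the class include this pair.

Given a further pair from this class, carry the difference at B3LYP/def2-SVP over unchanged; eight times out of ten the difference at B3LYP-D3(BJ)/def2-SVP lies within 1.2 kcal/mol of that; of the 382 ranked pairs the ranking survives in 344; a difference changes by 0.6 kcal/mol in the median, a reaction energy on its own shifts by 7.2 kcal/mol: at least twice as much; what is measured is the change of level, not the error of either level.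

For this pair the rule is off by 2.5 kcal/mol, a miss outside the 1.2 kcal/mol that covers eight pairs in ten; the methylcarbamoyl member stays the lower member, at B3LYP/def2-SVP and at B3LYP-D3(BJ)/def2-SVP.

How often such an estimate holds was counted on some computed cases of the class; for further cases it may hold less often.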